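`O=C[C:6]1=[CH:9][C@@H:4](c2ccccc2)[S:1](=O)(=O)[CH2:8]1`

Notes for later. Five-membered ring with a sulfonyl sulfur, S1, bonded to C4 and C8. C4 carries a phenyl group and one hydrogen, and it is a stereocentre; C8 is a methylene. The ring double bond runs between C6 and C9, and C6 carries the formyl group.

Drawn out, the step is `O=C[C:6]1=[CH:9][C@@H:4](c2ccccc2)[S:1](=O)(=O)[CH2:8]1>>O=C[C:6](/[CH:9]=[CH:4]/c1ccccc1)=[CH2:8].O=[S:1]=O`. Reading the two sides against each other, C4-S1 and C8-S1 break, C4-C9 rises to a double bond, C6-C8 rises to a double bond, and C9-C6 drops to a single bond.

The step drawn here, read from left to right, is a cheletropic loss of sulfur dioxide from a 3-sulfolene to a diene.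

What stays open: how high is the saddle point between these two sides, how far does that number differ from level to level, and what does the reaction energy come to at each level?

The saddle point and the minima on both sides were optimised at B3LYP-D3(BJ)/def2-SVP in the gas phase; every other level here is a single point on those geometries. Energies are given in electronic energy at B3LYP-D3(BJ)/def2-SVP in the gas phase, unless something else is named, and a barrier is counted from the reactant at its lowest located minimum.

Start with the level that produced the structures: the calculation gives a barrier of 15.7 kcal/mol in electronic energy above the reactant at its lowest located minimum at B3LYP-D3(BJ)/def2-SVP in the gas phase. Leaving out the dispersion term, the same geometries show a barrier of 14.2 kcal/mol in electronic energy above the reactant at its lowest located minimum at B3LYP/def2-SVP//B3LYP-D3(BJ)/def2-SVP in the gas phase. The next two levels share a functional and differ in basis set. The first of the pair has a barrier of 25.6 kcal/mol in electronic energy above the reactant at its lowest located minimum at M06-2X/6-31G(d)//B3LYP-D3(BJ)/def2-SVP in the gas phase. Its partner has a barrier of 24.5 kcal/mol in electronic energy above the reactant at its lowest located minimum at M06-2X/6-311+G(d,p)//B3LYP-D3(BJ)/def2-SVP in the gas phase. Next in line stands a barrier of 25.0 kcal/mol in electronic energy above the reactant at its lowest located minimum at ωB97X-D/6-311+G(d,p)//B3LYP-D3(BJ)/def2-SVP in the gas phase. The last level on these structures has a barrier of 29.9 kcal/mol in electronic energy above the reactant at its lowest located minimum at ωB97M-V/def2-TZVP//B3LYP-D3(BJ)/def2-SVP in the gas phase.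

Now the other end of the path, the diene and sulfur dioxide as separate molecules against the ring. The level of the geometries has a reaction energy in electronic energy between the separate, relaxed molecules of the two sides at B3LYP-D3(BJ)/def2-SVP in the gas phase that comes to 5.5 kcal/mol. With the dispersion term left out, there is a reaction energy in electronic energy between the separate, relaxed molecules of the two sides at B3LYP/def2-SVP//B3LYP-D3(BJ)/def2-SVP in the gas phase that comes to -3.5 kcal/mol. The pair sharing a functional shows a reaction energy in electronic energy between the separate, relaxed molecules of the two sides at M06-2X/6-31G(d)//B3LYP-D3(BJ)/def2-SVP in the gas phase that comes to 12.7 kcal/mol. Its second member shows a reaction energy in electronic energy between the separate, relaxed molecules of the two sides at M06-2X/6-311+G(d,p)//B3LYP-D3(BJ)/def2-SVP in the gas phase that comes to 12.0 kcal/mol. Next in line stands a reaction energy in electronic energy between the separate, relaxed molecules of the two sides at ωB97X-D/6-311+G(d,p)//B3LYP-D3(BJ)/def2-SVP in the gas phase that comes to 10.8 kcal/mol. The last level has a reaction energy in electronic energy between the separate, relaxed molecules of the two sides at ωB97M-V/def2-TZVP//B3LYP-D3(BJ)/def2-SVP in the gas phase that comes to 15.5 kcal/mol.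

Now the shifts for the barrier, in the same order. The one term that separates the first two levels comes up here: at B3LYP-D3(BJ)/def2-SVP, in electronic energy, the D3(BJ) dispersion term raises the barrier, counted from the reactant at its lowest located minimum, by 1.5 kcal/mol. For the first of the pair, in electronic energy in the gas phase, the change from B3LYP-D3(BJ)/def2-SVP to M06-2X/6-31G(d)//B3LYP-D3(BJ)/def2-SVP raises the barrier, counted from the reactant at its lowest located minimum, by 9.9 kcal/mol. For its partner, in electronic energy in the gas phase, the change from B3LYP-D3(BJ)/def2-SVP to M06-2X/6-311+G(d,p)//B3LYP-D3(BJ)/def2-SVP raises the barrier, counted from the reactant at its lowest located minimum, by 8.8 kcal/mol. On the next level in line, in electronic energy in the gas phase, the change from B3LYP-D3(BJ)/def2-SVP to ωB97X-D/6-311+G(d,p)//B3LYP-D3(BJ)/def2-SVP raises the barrier, counted from the reactant at its lowest located minimum, by 9.3 kcal/mol. And for the last level, in electronic energy in the gas phase, the change from B3LYP-D3(BJ)/def2-SVP to ωB97M-V/def2-TZVP//B3LYP-D3(BJ)/def2-SVP raises the barrier, counted from the reactant at its lowest located minimum, by 14.1 kcal/mol.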